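`C[S@:5](=[O:3])[S:9][CH2:7]c1ccc(C(F)(F)F)cc1`

Three bonds have to be made or broken in this step: H7-O3 forms, while H7-C7 and S9-S5 break, as the reaction `C[S@:5](=[O:3])[S:9][CH2:7]c1ccc(C(F)(F)F)cc1>>C[S:5][OH:3].FC(F)(F)c1ccc([CH:7]=[S:9])cc1` sets out. The step drawn here, read from left to right, is a syn elimination of a thiosulfinate over five centres, giving a thiocarbonyl compound and a sulfenic acid.

In the reactant, S5 carries a methyl group, O3 and S9, and S9 links it to C7. C7 is a methylene carbon bearing H7, a second hydrogen and a benzene ring with a trifluoromethyl group para to it. In the products, C7 is the carbon of the thiocarbonyl group, doubly bonded to S9, and S5 stands in the sulfenic acid between the methyl group and O3, which carries the former H7. In the drawing, C7-S9 rises to a double bond and S5-O3 drops to a single bond. S9 stays on C7 and O3 stays on S5, and the molecule parts at S9-S5. H7 has to pass from C7 to O3. At the transition state, the reacting atoms H7, O3, S5, S9 and C7 form a ring of five atoms.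

For the numbers of this discussion, the level is B3LYP-D3(BJ)/def2-SVP in the gas phase and the energies are given in electronic energy, unless something else is named; a barrier is counted from the minimum at the reactant end of the path. The bond orders are of Wiberg's kind, in the IAO basis. The path runs in one stage.

The atoms to look at along the climb are H7, C7 and O3, and then S9 and S5. 25% into the stretch of the path in which the bonds change, the electronic energy at B3LYP-D3(BJ)/def2-SVP in the gas phase stands at 6.7 kcal/mol above the minimum at the reactant end of the path; H7-O3 is 1.68 Å long (bond order 0.12), H7-C7 is 1.13 Å long (0.80), S9-S5 is 2.45 Å long (0.63).

Where does the transition state lie on this path? The transition state comes at 49% of the stretch of the path in which the bonds change. How far have the three forming and breaking bonds come there? The three forming and breaking bonds have made 51% of their change in bond order at the transition state, on average: by that measure (under 40% early, over 60% late) it is central; where it lies on the way, in per cent of the stretch, is another measure. How high does the saddle point stand? The calculation assigns the step a 13.6 kcal/mol barrier in electronic energy above the minimum at the reactant end of the path at B3LYP-D3(BJ)/def2-SVP in the gas phase. Beside it stands a 23.9 kcal/mol barrier in electronic energy above the minimum at the reactant end of the path at ωB97M-V/def2-TZVP//B3LYP-D3(BJ)/def2-SVP in the gas phase.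

How do H7-C7 and H7-O3 relate to each other along the path? Along the path H7-C7 and H7-O3 change together. And at the transition state, which of H7-C7 and H7-O3 has come further? H7-C7 and H7-O3 are about equally far along at the transition state. At what point does the third bond, S9-S5, reach the middle of its change? S9-S5 reaches half of its change at 51% of the stretch of the path in which the bonds change.

Past the transition state, the atoms to look at are again H7, C7 and O3, and then S9 and S5. 99% into the stretch of the path in which the bonds change, the electronic energy at B3LYP-D3(BJ)/def2-SVP in the gas phase stands at 4.9 kcal/mol above the minimum at the reactant end of the path; H7-O3 is 0.99 Å long (bond order 0.79), H7-C7 is 1.95 Å long (0.07), S9-S5 is 2.81 Å long (0.18). Over the step from end to end, the calculation arrives at a 3.7 kcal/mol reaction energy in electronic energy between the minima at the two ends of the path at B3LYP-D3(BJ)/def2-SVP in the gas phase. Oxidised sulfur needs a larger basis than def2-SVP. B3LYP-D3(BJ)/def2-SVP puts this step's reaction energy too low: on the same geometries ωB97M-V/def2-TZVP gives +14.8 kcal/mol.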